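In `C/[CH:2]=[CH:1]/B(OC)OC` the two alkene carbons carry different groups: C1 bears the boron atom with its two methoxy groups, C2 bears a methyl group, and the two substituents stand trans across the double bond. The other molecule, `[CH2:4]=[N+:6]=[N-:8]`, is a chain of three heavy atoms, a methylene carbon C4, a central nitrogen N6 drawn with a positive formal charge, and a terminal nitrogen N8 drawn with a negative one. The labelled equation `[CH2:4]=[N+:6]=[N-:8].COB(OC)/[CH:1]=[CH:2]/C>>COB(OC)[C@@H:1]1[CH2:4][N:6]=[N:8][C@H:2]1C` tells which end meets which. The methylene carbon goes to the boron-bearing carbon, and C4-C1 forms. The terminal nitrogen goes to the methyl-bearing carbon, and N8-C2 forms. Within the alkene, C1-C2 drops to a single bond, and within the three-atom chain, C4-N6 drops to a single bond. The product `COB(OC)[C@@H:1]1[CH2:4][N:6]=[N:8][C@H:2]1C` is thus a ring of three carbons and two nitrogens, with a nitrogen-nitrogen double bond drawn between N6 and N8 and no formal charges left. The boron group and the methyl group end on neighbouring ring carbons, both of them stereocentres. At the saddle point the reacting atoms form a ring of five atoms. The saddle point and the minima on both sides of it were optimised at B3LYP-D3(BJ)/def2-SVP in the gas phase; every other level enters as a single point on those geometries.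

What stays open after reading the structures is a matter of energy. How high is the barrier of this step, and how does the value depend on the level at which it is evaluated? A convention comes before any value: energies are given in electronic energy at B3LYP-D3(BJ)/def2-SVP in the gas phase, unless something else is named, and a barrier is counted from the separated molecules.

The shifts come before the barriers themselves, each counted from the geometry's own level. With the other basis set under the same functional name, in electronic energy in the gas phase, the change from B3LYP-D3(BJ)/def2-SVP to B3LYP-D3(BJ)/6-31G(d)//B3LYP-D3(BJ)/def2-SVP lowers the barrier, counted from the separated molecules, by 1.8 kcal/mol. For the next level, in electronic energy in the gas phase, the change from B3LYP-D3(BJ)/def2-SVP to M06-2X/6-31G(d)//B3LYP-D3(BJ)/def2-SVP moves the barrier, counted from the separated molecules, by 0.9 kcal/mol, which counts as about the same. With the triple-zeta basis set, in electronic energy in the gas phase, the change from B3LYP-D3(BJ)/def2-SVP to M06-2X/def2-TZVP//B3LYP-D3(BJ)/def2-SVP raises the barrier, counted from the separated molecules, by 4.7 kcal/mol. Next in the series, in electronic energy in the gas phase, the change from B3LYP-D3(BJ)/def2-SVP to PBE0-D3(BJ)/def2-SVP//B3LYP-D3(BJ)/def2-SVP moves the barrier, counted from the separated molecules, by 1.0 kcal/mol, which counts as about the same. For the remaining level, in electronic energy in the gas phase, the change from B3LYP-D3(BJ)/def2-SVP to ωB97M-V/def2-TZVP//B3LYP-D3(BJ)/def2-SVP raises the barrier, counted from the separated molecules, by 3.4 kcal/mol.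

The barriers themselves can now be set side by side in the same order of levels: on the geometries optimised at B3LYP-D3(BJ)/def2-SVP, the saddle point's and those of the minima on both sides, the barrier in electronic energy above the separated molecules in the gas phase comes to 11.2 kcal/mol at B3LYP-D3(BJ)/def2-SVP, 9.4 kcal/mol at B3LYP-D3(BJ)/6-31G(d), 12.1 kcal/mol at M06-2X/6-31G(d), 15.9 kcal/mol at M06-2X/def2-TZVP, 10.2 kcal/mol at PBE0-D3(BJ)/def2-SVP and 14.5 kcal/mol at ωB97M-V/def2-TZVP.

The other quantity of the step is the energy of ring closure. What separates the two molecules from the ring compound? The optimised structures yield a reaction energy of -32.4 kcal/mol in electronic energy between the separate, relaxed molecules of the two sides at B3LYP-D3(BJ)/def2-SVP in the gas phase. The first single point has a reaction energy of -36.7 kcal/mol in electronic energy between the separate, relaxed molecules of the two sides at B3LYP-D3(BJ)/6-31G(d)//B3LYP-D3(BJ)/def2-SVP in the gas phase. Then come a reaction energy of -41.8 kcal/mol in electronic energy between the separate, relaxed molecules of the two sides at M06-2X/6-31G(d)//B3LYP-D3(BJ)/def2-SVP in the gas phase and a reaction energy of -34.3 kcal/mol in electronic energy between the separate, relaxed molecules of the two sides at M06-2X/def2-TZVP//B3LYP-D3(BJ)/def2-SVP in the gas phase. The series closes with a reaction energy of -40.8 kcal/mol in electronic energy between the separate, relaxed molecules of the two sides at PBE0-D3(BJ)/def2-SVP//B3LYP-D3(BJ)/def2-SVP in the gas phase and a reaction energy of -37.9 kcal/mol in electronic energy between the separate, relaxed molecules of the two sides at ωB97M-V/def2-TZVP//B3LYP-D3(BJ)/def2-SVP in the gas phase.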